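Groups at the reacting atoms, read straight off the drawing of `C[C:8]#[N+:2][N-:6]/[C:3](C)=[N:1]/CC#N>>C[c:8]1[n:2][n:6][c:3](C)[n:1]1CC#N`: C8 carries a methyl group, C3 carries a second methyl group, and N1 carries a methylene that ends in a cyano group.

As drawn, from left to right, this step is a ring closure of an N-imidoyl nitrile imine to a 4H-1,2,4-triazole.

Notes to self on the reactant: a chain of five atoms runs C8, N2, N6, C3, N1. C8 is joined to N2 by a triple bond. N2 has the formal plus charge and its neighbour N6 has the formal minus charge. N6 is singly bonded to C3, and C3 is doubly bonded to N1. C8 has two neighbours, its methyl carbon and N2; N1 also has two, C3 and the methylene carbon.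

The new bond is C8-N1, which joins the two ends of that chain. C8-N2 drops to a double bond, C3-N1 drops to a single bond, and N6-C3 rises to a double bond. What is new in the product is a five-membered ring closed through C8-N1: N1 now bears three single bonds, to C8, C3 and its methylene, C8 now bears N1 as well as N2 and its methyl group, and both formal charges are gone.

One level throughout, B3LYP-D3(BJ)/def2-SVP, geometries and harmonic frequencies included; 298.15 K, an ideal gas at 1 atm; in this class one molecule passes through the saddle point; each barrier is taken from the reactant at its lowest located minimum. To the electronic barrier are added the changes in zero-point energy and thermal enthalpy and the entropy term, which is minus the temperature times the change in entropy. In electronic energy the barrier is 4.7 kcal/mol, in free energy 5.1 kcal/mol: this step's correction comes to +0.4 kcal/mol. +1.6 kcal/mol is the entropy term by itself: translation and nearly all rotation of the single molecule carry through to the saddle point unchanged. In the 33 steps counted for this class the median correction is +0.7 kcal/mol, four in five from +0.4 kcal/mol to +1.2 kcal/mol; this step's correction lies at the lower end of that range. A margin of 0.5 kcal/mol around the electronic barrier plus 0.7 kcal/mol took in at least four in five of these steps: keep it for a further step. Tried on this step: 4.7 kcal/mol and 0.7 kcal/mol add up to 5.4 kcal/mol; the calculation gives 5.1 kcal/mol: 0.3 kcal/mol off, inside the margin.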